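Two bonds have to be made in `[CH:7]#[N+:9][O-:3].[CH2:5]=[O:8]>>[CH:7]1=[N:9][O:3][CH2:5][O:8]1`: C7-O8 and O3-C5. Neither partner loses an atom, and no bond is broken outright. As drawn, from left to right, this step is a 1,3-dipolar cycloaddition of a nitrile oxide to a carbonyl group.

What are the two molecules? One is `[CH:7]#[N+:9][O-:3]`, the parent nitrile oxide, a chain of three heavy atoms: C7, N9 and O3. C7 carries one hydrogen and a triple bond to N9. N9 bears the formal positive charge, and O3, singly bonded to N9, bears the formal negative charge. Nothing beyond that hydrogen sits on the chain. The other is `[CH2:5]=[O:8]`, formaldehyde: C5 carries two hydrogens and a double bond to O8.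

Which atom meets which? C7, at one end of the chain, takes O8, the oxygen of the carbonyl group. O3, at the other end of the chain, takes C5, the carbon of the carbonyl group. Each end of the chain thus bonds to one atom of the carbonyl group.

What becomes of the bonds already there? C7-N9 is drawn triple on the left and double on the right. O8-C5 drops to a single bond. N9-O3 is drawn single on both sides. No hydrogen changes its atom.

What is new in the product? `[CH:7]1=[N:9][O:3][CH2:5][O:8]1` is a five-membered ring with no formal charges, closed by the new bonds C7-O8 and O3-C5. C5 is now a methylene carbon between two oxygens, and C7 bears its hydrogen, O8 and the double bond to N9.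

Counted from the separated molecules: electronic energies, gas phase, geometries from B3LYP-D3(BJ)/def2-SVP throughout.

This step's barrier is 14.6 kcal/mol at B3LYP/def2-SVP and 11.7 kcal/mol at B3LYP-D3(BJ)/def2-SVP: it moves by -2.9 kcal/mol. Among the 53 steps of its class computed alike the median move is -5.5 kcal/mol; between -6.6 kcal/mol and -4.8 kcal/mol lie eight of ten: this step lies over the upper end of that span. In eight of ten or more of these steps the class's median, added to the barrier at B3LYP/def2-SVP, gave the barrier at B3LYP-D3(BJ)/def2-SVP to within 1.1 kcal/mol: on a next step of the class computed alike allow for that much. For this step the sum did not come within the allowance: 9.1 kcal/mol, 2.6 kcal/mol from its barrier at B3LYP-D3(BJ)/def2-SVP; taken as it is, the barrier at B3LYP/def2-SVP misses that at B3LYP-D3(BJ)/def2-SVP by 2.9 kcal/mol; this step is one of the 53 steps counted.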